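Two dienes meet the same partner, `[CH2:8]=[C:9](Br)C=O`, whose C9 carries a bromine and an aldehyde group and whose C8 is a methylene end. One diene is `[CH2:4]=[CH:5]/[CH:3]=[CH:1]/C`, the methyl member; the other is `[CH2:4]=[CH:5]/[CH:3]=[CH:1]/Br`, the bromo member. C4 is the methylene end of each diene, and C1, at the other terminus, carries the group that varies. C1 gains a bond in the reaction: the change sits directly on a reacting atom. C4-C8 and C1-C9 are the two new bonds, and the reacting atoms form a ring of six atoms at an endo transition state, with the aldehyde carbonyl s-cis to the C8-C9 double bond. The drawn product has a six-membered ring in which C1 and C9 are neighbours and C3 and C5 share the one ring double bond. In that ring, C1 holds its group next to the bromine and aldehyde group on C9.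

From the structures, the barrier would depend mainly on the electron density of the diene. The forecaster reasoned that a methyl group on C1 should push electron density into the diene. Bromine on C1 was thought to drain electron density from the diene through its inductive pull. The forecaster expected a small added penalty for bromine from lone-pair repulsion with the bromine and carbonyl oxygen of the partner. The forecaster expected the methyl member to have the lower barrier, and it expected a clear gap between the two.

The level is ωB97M-V/def2-TZVP//B3LYP-D3(BJ)/def2-SVP in the gas phase and the energies are given in electronic energy, unless something else is named; a barrier is counted from the separated molecules. The blind forecast that the methyl member would have the lower barrier holds: the barrier in electronic energy above the separated molecules at ωB97M-V/def2-TZVP//B3LYP-D3(BJ)/def2-SVP in the gas phase for the methyl member, 13.8 kcal/mol, is lower than that for the bromo member, 15.0 kcal/mol. On the size of the gap, the blind forecast of 2.5 kcal/mol for the gap by which the methyl member would lie below the other, both barriers taken in electronic energy above the separated molecules at ωB97M-V/def2-TZVP//B3LYP-D3(BJ)/def2-SVP in the gas phase, came out 1.3 kcal/mol too large, which counts as a hit. From one member to the other, the barrier in electronic energy above the separated molecules at ωB97M-V/def2-TZVP//B3LYP-D3(BJ)/def2-SVP in the gas phase of the bromo member lies 1.2 kcal/mol above that of the methyl member.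

Bond orders are Wiberg bond orders in the IAO basis and charges are IAO charges, at B3LYP-D3(BJ)/def2-SVP. The varied group stands on C1, and C1-C9 is the new bond at that atom. The question is where C1-C9 stands beside C4-C8 in each member. At the transition state of the methyl member, C4-C8 is further along than C1-C9, and C4-C8 is further along than C1-C9 at the transition state of the bromo member. On the position along the path, the transition state is early in both members. The two members are about the same in the mean share of their change in bond order that the two forming bonds have made, the charge on C4, the charge on C8, the charge on C9 and the synchronicity, all at the transition state. On C1 itself, the charge on C1 at the transition state of the methyl member, -0.08 e, is more positive than that at the transition state of the bromo member, -0.19 e. At the end of the step, the reaction energy in electronic energy between the separate, relaxed molecules of the two sides at ωB97M-V/def2-TZVP//B3LYP-D3(BJ)/def2-SVP in the gas phase for the methyl member, -46.8 kcal/mol, and that for the bromo member, -47.3 kcal/mol, are about the same. Finally, the barrier in electronic energy above the separated molecules at B3LYP-D3(BJ)/def2-SVP in the gas phase for the methyl member, 5.9 kcal/mol, and that for the bromo member, 6.6 kcal/mol, are about the same.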